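`c1cc([C@H:7]2[CH:3]=[CH:4][CH2:5][N:9]=[N:8]2)co1>>c1cc(/[CH:7]=[CH:3]/[CH:4]=[CH2:5])co1.[N:8]#[N:9]`

`Fc1ccccc1[C@H:7]1[CH:3]=[CH:4][CH2:5][N:9]=[N:8]1>>Fc1ccccc1/[CH:7]=[CH:3]/[CH:4]=[CH2:5].[N:9]#[N:8]`

One class holds both reactions shown: taken from left to right as drawn, either one is a retro-Diels-Alder loss of dinitrogen from a 3,6-dihydropyridazine to a diene.

One group separates the two reactions: C7 bears a 3-furyl group in the 3-furyl member and a 2-fluorophenyl group in the 2-fluorophenyl member. On the left-hand side of each reaction stands one six-membered ring, closed through C7, C3, C4, C5, N9 and N8 in that order, with double bonds at C3-C4 and N9-N8. On the right-hand side stand two molecules: an open-chain diene running from C7 to C5, and dinitrogen, made up of N8 and N9. The same bonds change in both members. C7-N8 and C5-N9 break, and the ring is gone. C7-C3 and C4-C5 each rise to a double bond, C3-C4 drops to a single bond, and N9-N8 rises to a triple bond. The changed group sits directly on C7, an atom whose bonds change, on both sides. On the left-hand side, C7 is a ring carbon bonded to N8. On the right-hand side, C7 is one end of the four-carbon chain, doubly bonded to C3, and C5 is the other end, three carbon-carbon bonds away.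

Reactants and products keep their gas-phase structures, and the solvent model is applied to these in a single-point calculation; both reaction energies are defined alike: the difference between the separate, relaxed molecules of the two sides, with the left-hand side subtracted; reaction energies are ranked with their signs, the more negative being the lower, and not ranked at 1.0 kcal/mol or less apart; the reaction energies compared are electronic ones, from the single level B3LYP-D3(BJ)/def2-SVP.

Taken in the gas phase, the reaction energy is -39.1 kcal/mol in the 3-furyl member's case and -37.4 kcal/mol in the 2-fluorophenyl member's; the two differ by 1.7 kcal/mol, with the 3-furyl member the lower.

In a conductor-like polarizable continuum model of acetonitrile the reaction energy of the 3-furyl member is -36.7 kcal/mol and that of the 2-fluorophenyl member -34.9 kcal/mol; the difference comes to 1.8 kcal/mol, and the lower value belongs to the 3-furyl member.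

The difference, the 2-fluorophenyl member's reaction energy less the 3-furyl member's, is itself a reaction energy: that of a formal exchange, the 2-fluorophenyl member's reaction run forwards and the 3-furyl member's run backwards.

The shifts from the gas phase to the conductor-like model of acetonitrile are +2.4 kcal/mol (the 3-furyl member) and +2.5 kcal/mol (the 2-fluorophenyl member); the difference between the two changes by 0.1 kcal/mol, from +1.7 kcal/mol to +1.8 kcal/mol.

Within the class (315 counted pairs from 253 reactions), 0.4 kcal/mol is the median size of a difference's change, 3.2 kcal/mol that of a reaction energy's shift; in eight pairs out of ten the change is 0.8 kcal/mol or less; ranking is possible in the gas phase for 240 pairs: in the conductor-like model of acetonitrile the ranking comes out the same in 221, opposite in 1, too close to call in 18; that count includes this pair.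

If a further pair from the class is to be judged, take the difference as it stands in the gas phase and use that value in the conductor-like model of acetonitrile: eight pairs out of ten stay within 0.8 kcal/mol; the ranking is kept in 221 of 240 ranked pairs; one reaction energy alone shifts by 3.2 kcal/mol in the median, at least double the 0.4 kcal/mol of a difference; agreement between the two settings is counted; the accuracy of the continuum model is a separate matter.

This pair's own difference changes by 0.1 kcal/mol between the two settings, within the rule's 0.8 kcal/mol; in the gas phase as in the conductor-like model of acetonitrile, the lower reaction energy belongs to the 3-furyl member.

How often such an estimate holds was counted on some computed cases of the class; for further cases it may hold less often.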